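The forecaster thought at once of a four-membered ring of reacting atoms, and it reasoned that the amino nitrogen would shift from one nitrogen to the imine carbon within that ring. Let us put the reactant on the board, `[H]/N=[CH:9]/[N:1](O)[N:2](C)[NH2:8]`, next to the two products, `C/[N:2]=[N:1]/O` and `[H]/N=[CH:9]/[NH2:8]`. We read the changes straight off the drawings. N8-C9 forms. N1-C9 breaks. N2-N8 breaks. N1-N2 rises to a double bond. The four atoms C9, N1, N2 and N8 make the ring, and the hydroxyl group stands on N1 while the methyl group stands on N2.

Now the reasoning from the structures alone. The forecaster argued that the hydroxyl group would help its nitrogen to leave the carbon. It reasoned that the methyl group would ease the departure of the amino nitrogen. The forecaster held that the imine carbon would be open to attack by the lone pair of the amino group. It expected some separation of charge at the saddle point, and it thought that this would bring the cost of the four-centre arrangement down. The forecaster judged that a four-membered ring with two breaking bonds would still be costly, and it expected the barrier to stay below that of an unassisted shift of an alkyl group. The forecaster reasoned that both breaking bonds would have to stretch before the new bond could form, so it expected a central transition state. It expected the breaking carbon-nitrogen bond to be stretched there, and it expected the forming carbon-nitrogen bond to be still long.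

We turn to the saddle point itself, geometry to begin with. The calculation gives 1.52 Å for N8-C9 and 1.95 Å for N1-C9 and 1.58 Å for N2-N8 at the transition state. To ask how far each bond has changed we need a convention: charges are IAO charges and bond orders are Wiberg bond orders in the IAO basis, at B3LYP-D3(BJ)/def2-SVP on the data set's geometries. On the forming bond, N8-C9 stands at 70% of its change in bond order at the transition state, and on the breaking carbon-nitrogen bond, N1-C9 stands at 63% of its change in bond order. The nitrogen-nitrogen bond that breaks is a separate matter: N2-N8 stands at 21% of its change in bond order. By this measure the new bond leads, so the guess that both breaking bonds would stretch before it could form does not hold. For the ring as a whole, on average the three forming and breaking bonds stand at 51% of their change in bond order. The calculation also gives an N1-N2 bond order of 1.15 and a synchronicity of 0.71 at the transition state.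

How high does all this sit? For what comes next, the level is B3LYP-D3/TZVP in the gas phase and the energies are given in electronic energy, unless something else is named; a barrier is counted from the reactant as the data set optimised it on its own. The energies are the RGD1 data set's own, at B3LYP-D3/TZVP; the set assigned the saddle point to this reaction with a trained classifier and reports no path followed from it at a DFT level; bond orders and charges are ours, at B3LYP-D3(BJ)/def2-SVP on the data set's geometries. For the climb the calculation gives a barrier of 53.7 kcal/mol in electronic energy at B3LYP-D3/TZVP in the gas phase (above the reactant as the data set optimised it on its own). Between the two sides of the board it gives a reaction energy of -20.1 kcal/mol in electronic energy at B3LYP-D3/TZVP in the gas phase (between the molecules of the two sides, each as the data set optimised it on its own). For the way back it gives a reverse barrier of 73.7 kcal/mol in electronic energy at B3LYP-D3/TZVP in the gas phase (above the separate products, each as the data set optimised it on its own).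

We can now go down the list of guesses, one at a time. On the height of the climb, the blind forecast of 38.0 kcal/mol for the barrier in electronic energy at B3LYP-D3/TZVP in the gas phase (above the reactant as the data set optimised it on its own) came out 15.7 kcal/mol too low. On the look of the saddle point, the blind forecast that the transition state would be central holds: the transition state is central. On the new carbon-nitrogen bond, the blind forecast of 1.90 Å for N8-C9 at the transition state came out 0.38 Å too long. On the other carbon-nitrogen bond of the ring, the forecast of 2.00 Å for N1-C9 came out 0.05 Å too long, which counts as a hit.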